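Consider the step `COC(=O)C[c:7]1[n:8][n:1][cH:4][n:6][n:2]1.[CH:9]#[CH:10]>>COC(=O)C[C@@:7]12[N:8]=[N:1][C@@H:4]([N:6]=[N:2]1)[CH:10]=[CH:9]2`. The azine `COC(=O)C[c:7]1[n:8][n:1][cH:4][n:6][n:2]1` is a six-membered ring of four nitrogen atoms and two carbon atoms. Its carbon C7 bears a methylene group, and that methylene carries the methyl ester, while its carbon C4 bears a hydrogen atom. N2 and N8 flank C7; N1 and N6 flank C4. The alkyne `[CH:9]#[CH:10]` has one hydrogen atom on each of its two carbons, C9 and C10.

As drawn, from left to right, this step is a Diels-Alder reaction of an azine with an alkyne.

Two bonds form, C7-C9 and C4-C10, so C7 and C4 become the bridgeheads of a bicyclic product. Three bridges of two atoms each join them: N8 and N1, N2 and N6, C9 and C10. The drawing also shows the remaining changes: C7-N2, C7-N8, N6-C4 and N1-C4 drop to single bonds, N2-N6 and N8-N1 rise to double bonds, and C9-C10 goes from a triple bond to a double bond.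

How high is the saddle point on the way to this product? Does that height stay put from one level of theory to the next, and how far does it move once a continuum surrounds the molecules?

Any figure needs a convention, and here unless something else is named, barriers are counted from the separated molecules and given in electronic energy, in the gas phase, at ωB97M-V/def2-TZVP//B3LYP-D3(BJ)/def2-SVP. This step has a 16.3 kcal/mol barrier at ωB97M-V/def2-TZVP//B3LYP-D3(BJ)/def2-SVP in the gas phase, in electronic energy, above the separated molecules.

That number is one of several for the same saddle point. Level after level on the same structures (the saddle point and the minima on both sides, from B3LYP-D3(BJ)/def2-SVP), the barrier in electronic energy above the separated molecules in the gas phase reads 11.1 kcal/mol at B3LYP-D3(BJ)/def2-SVP, 15.9 kcal/mol at M06-2X/def2-TZVP, 10.7 kcal/mol at PBE0-D3(BJ)/def2-TZVP, 15.2 kcal/mol at ωB97X-D/def2-SVP and 16.3 kcal/mol at ωB97M-V/def2-TZVP. Each value can also be read as a shift from the level that supplied the geometries. Set against B3LYP-D3(BJ)/def2-SVP, M06-2X/def2-TZVP//B3LYP-D3(BJ)/def2-SVP raises the barrier, counted from the separated molecules, by 4.8 kcal/mol; both barriers are in electronic energy in the gas phase. Likewise, set against B3LYP-D3(BJ)/def2-SVP, ωB97X-D/def2-SVP//B3LYP-D3(BJ)/def2-SVP raises the barrier, counted from the separated molecules, by 4.1 kcal/mol; both barriers are in electronic energy in the gas phase. In the third comparison, set against B3LYP-D3(BJ)/def2-SVP, PBE0-D3(BJ)/def2-TZVP//B3LYP-D3(BJ)/def2-SVP moves the barrier, counted from the separated molecules, by 0.4 kcal/mol: the two values count as about the same; both barriers are in electronic energy in the gas phase.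

A last variation concerns the surroundings of the molecules. In the first case, going from the gas phase to a conductor-like polarizable continuum model of toluene at B3LYP-D3(BJ)/def2-SVP, in electronic energy, raises the barrier, counted from the separated molecules, by 1.1 kcal/mol. With the second model of that solvent, going from the gas phase to the SMD (solvation model based on density) continuum model of toluene at B3LYP-D3(BJ)/def2-SVP, in electronic energy, raises the barrier, counted from the separated molecules, by 2.8 kcal/mol. Turning to the other solvent, going from the gas phase to a conductor-like polarizable continuum model of acetonitrile at B3LYP-D3(BJ)/def2-SVP, in electronic energy, raises the barrier, counted from the separated molecules, by 1.8 kcal/mol. There, with the second model, going from the gas phase to the SMD (solvation model based on density) continuum model of acetonitrile at B3LYP-D3(BJ)/def2-SVP, in electronic energy, raises the barrier, counted from the separated molecules, by 2.9 kcal/mol.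

What remains is the end of the path, the bicyclic product `COC(=O)C[C@]12C=C[C@H](N=N1)N=N2`. The step has a reaction energy of -36.2 kcal/mol at B3LYP-D3(BJ)/def2-SVP in the gas phase, in electronic energy, between the minima at the two ends of the path. It also has a reaction energy of -37.1 kcal/mol at ωB97M-V/def2-TZVP//B3LYP-D3(BJ)/def2-SVP in the gas phase, in electronic energy, between the minima at the two ends of the path.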